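Look at what has to change in `C[N+:5](=[CH2:8])[CH2-:9].CC(C)(C)[C:6]#[C:7]C>>CC(C)(C)[C:6]1=[C:7](C)[CH2:8][N:5](C)[CH2:9]1`: C8-C7 and C9-C6 are the two bonds that form. C8-N5 drops to a single bond, and C7-C6, drawn as a triple bond, drops to a double bond inside the new ring. The product is a ring of five atoms as drawn, with a methyl group on the nitrogen, a tert-butyl group on C6 and a methyl group on C7.

As drawn, from left to right, this step is a 1,3-dipolar cycloaddition of an azomethine ylide to an alkyne.

Anyone planning this reaction wants a figure for the climb to the saddle point. How high is it, and what happens to that figure as each energy term comes in?

For the figures that follow, unless something else is named, an energy here is an electronic energy at ωB97M-V/def2-TZVP on geometries from B3LYP-D3(BJ)/def2-SVP in the gas phase and a barrier is counted from the complex of the two partners. For this pair of partners the calculation gives a barrier of 7.3 kcal/mol at ωB97M-V/def2-TZVP//B3LYP-D3(BJ)/def2-SVP in the gas phase, in electronic energy, above the complex of the two partners. Each of the next figures starts from that bare one.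

Zero-point energy is the vibrational energy that a molecule keeps even at absolute zero. Bringing it in gives a barrier of 8.2 kcal/mol at ωB97M-V/def2-TZVP//B3LYP-D3(BJ)/def2-SVP in the gas phase, in electronic energy with zero-point energy, above the complex of the two partners. Seen as a correction, at B3LYP-D3(BJ)/def2-SVP in the gas phase, electronic energy with zero-point energy in place of electronic energy moves the barrier, counted from the complex of the two partners, by 0.9 kcal/mol: the two values count as about the same.

Enthalpy is the next term, and the figure for it comes to a barrier of 6.9 kcal/mol at ωB97M-V/def2-TZVP//B3LYP-D3(BJ)/def2-SVP in the gas phase, in enthalpy, above the complex of the two partners. As a correction, at B3LYP-D3(BJ)/def2-SVP in the gas phase, enthalpy in place of electronic energy moves the barrier, counted from the complex of the two partners, by 0.4 kcal/mol: the two values count as about the same.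

Free energy comes next, and the calculation has a barrier of 11.3 kcal/mol at ωB97M-V/def2-TZVP//B3LYP-D3(BJ)/def2-SVP in the gas phase, in free energy (harmonic, 1 atm), above the complex of the two partners. Looked at as a shift, at B3LYP-D3(BJ)/def2-SVP in the gas phase, free energy (harmonic, 1 atm) in place of electronic energy raises the barrier, counted from the complex of the two partners, by 4.0 kcal/mol.

The treatment of the low modes is a further choice, and with it the figure reads as a barrier of 9.9 kcal/mol at ωB97M-V/def2-TZVP//B3LYP-D3(BJ)/def2-SVP in the gas phase, in free energy (low modes after Grimme, 1 atm), above the complex of the two partners. As a shift, at B3LYP-D3(BJ)/def2-SVP in the gas phase, free energy (low modes after Grimme, 1 atm) in place of electronic energy raises the barrier, counted from the complex of the two partners, by 2.6 kcal/mol.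

The standard state is the remaining choice. With the harmonic treatment, the figure for that standard state is a barrier of 11.3 kcal/mol at ωB97M-V/def2-TZVP//B3LYP-D3(BJ)/def2-SVP in the gas phase, in free energy (harmonic, 1 M), above the complex of the two partners. For the shift, at B3LYP-D3(BJ)/def2-SVP in the gas phase, free energy (harmonic, 1 M) in place of electronic energy raises the barrier, counted from the complex of the two partners, by 4.0 kcal/mol. With the low modes after Grimme, the figure is a barrier of 9.9 kcal/mol at ωB97M-V/def2-TZVP//B3LYP-D3(BJ)/def2-SVP in the gas phase, in free energy (low modes after Grimme, 1 M), above the complex of the two partners. Here the shift is this: at B3LYP-D3(BJ)/def2-SVP in the gas phase, free energy (low modes after Grimme, 1 M) in place of electronic energy raises the barrier, counted from the complex of the two partners, by 2.6 kcal/mol.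

That leaves the far side of the saddle point, where the ring is closed.

The step ends with a reaction energy of -70.6 kcal/mol at B3LYP-D3(BJ)/def2-SVP in the gas phase, in electronic energy, between the minima at the two ends of the path.

The calculation also reaches a reaction energy of -75.3 kcal/mol at ωB97M-V/def2-TZVP//B3LYP-D3(BJ)/def2-SVP in the gas phase, in electronic energy, between the minima at the two ends of the path.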